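`N#CC/[CH:2]=[CH:9]/[CH2:6][B:1](Cl)Cl>>N#CC[C@H:2]([CH:9]=[CH2:6])[B:1](Cl)Cl`

`N#Cc1cccc(/[CH:2]=[CH:9]/[CH2:6][B:1](Cl)Cl)c1>>N#Cc1cccc([C@H:2]([CH:9]=[CH2:6])[B:1](Cl)Cl)c1`

As drawn, from left to right, either reaction is a 1,3-borotropic shift of an allylboron compound.

One group on C2 is all that separates the two structures: a cyanomethyl group in the cyanomethyl member, a 3-cyanophenyl group in the 3-cyanophenyl member. Each reactant is an allylboron compound with two chlorines on boron. B1 is bonded to the methylene carbon C6, C6 is bonded to C9, and C9 is double-bonded to C2. In both reactions the B1-C2 bond forms and the B1-C6 bond breaks, so boron ends up at the other end of the three-carbon chain. In the drawings, C6-C9 rises to a double bond and C9-C2 drops to a single bond. The changed group stands directly on C2, the carbon that receives boron. In the cyanomethyl member, a methylene carbon links C2 to the cyano group. In the 3-cyanophenyl member, a benzene ring makes that link, and one ring carbon lies between the ring carbon bonded to C2 and the ring carbon bearing the cyano group. Each product is again an allylboron compound. Its C2 carries hydrogen, the boron with its two chlorines, the changed group and C9, and C9 is double-bonded to the terminal methylene carbon C6.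

Either member's barrier starts from the reactant at its lowest located minimum; the kind of energy and the level stay the same throughout: electronic energy, at B3LYP-D3(BJ)/def2-SVP; a gap is called only where it is larger than 1.0 kcal/mol; no structure is optimised anew in the solvent model: the geometries are the gas-phase ones.

For the cyanomethyl member the barrier in the gas phase is 24.7 kcal/mol, for the 3-cyanophenyl member it is 26.2 kcal/mol; between the two lies a gap of 1.5 kcal/mol, the cyanomethyl member being the lower.

In a conductor-like polarizable continuum model of acetonitrile the barrier is 22.1 kcal/mol for the cyanomethyl member and 23.3 kcal/mol for the 3-cyanophenyl member: the cyanomethyl member has the lower barrier, by 1.2 kcal/mol.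

Going from the gas phase to the conductor-like model of acetonitrile, the barrier of the cyanomethyl member moves by -2.6 kcal/mol, that of the 3-cyanophenyl member by -2.9 kcal/mol; the gap, the 3-cyanophenyl member's barrier less the cyanomethyl member's, goes from +1.5 kcal/mol to +1.2 kcal/mol: a move of 0.3 kcal/mol.

For the 130 pairs counted in this class, which 95 reactions make up, by size, the median move is 2.6 kcal/mol for a barrier and 0.3 kcal/mol for a gap, and eight gaps of ten move by 0.5 kcal/mol or less; counted over the 88 pairs whose gap is called in the gas phase: the same order in the conductor-like model of acetonitrile in 82, the other order in none, too close to call in 6; this pair is among those counted.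

If a further pair of this class is in question, take the gap in the gas phase as the estimate of the gap in the conductor-like model of acetonitrile, usually to within 0.5 kcal/mol; a single barrier is another matter: its median move, 2.6 kcal/mol, is at least twice the gap's, 0.3 kcal/mol; the 0.5 kcal/mol comes from the spread of the gaps' moves and says nothing of the error of the continuum model.

Worked on this pair: a move of 0.3 kcal/mol, within the allowance of 0.5 kcal/mol; the pair's order holds: the cyanomethyl member has the lower barrier in the gas phase and in the conductor-like model of acetonitrile.

How often such an estimate holds was counted on some computed cases of the class; for further cases it may hold less often.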